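What sits on the reacting atoms? The step as drawn is `O=C[C@@]1(Br)C[C@H:8]2[C:2](=O)[O:5][C@@H:7]1[CH:1]=[CH:6]2>>O=[C:2]=[O:5].O=C[C@@]1(Br)C[CH:8]=[CH:6][CH:1]=[CH:7]1`. C7 carries the ring oxygen O5 and stands next to the ring carbon that holds the bromine and the formyl group. C8 carries the carbonyl carbon C2 and stands next to the ring methylene group. C1 and C6 share a double bond and link C7 to C8. O5 and C2 belong to the ester group that spans C7 and C8, so the two bonds to be broken are the two that tie this group to the ring. The bromine and the formyl group stand on a carbon outside the list of reacting atoms. As drawn, from left to right, this step is a retro-Diels-Alder loss of carbon dioxide from the bicyclic adduct of a 2-pyrone and an alkene.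

What has to change? C8-C2 breaks and C7-O5 breaks. O5-C2 rises to a double bond in the carbon dioxide that leaves. C8-C6 rises to a double bond, C1-C7 rises to a double bond, and C6-C1 drops to a single bond, which gives the six-membered ring of `O=C[C@]1(Br)C=CC=CC1`.

What the drawing cannot supply is an energy. The saddle point and the minima on both sides were optimised at B3LYP-D3(BJ)/def2-SVP, and each other level here is a single point on those same geometries. How far does the barrier differ from level to level, with the geometries held fixed? And how far does the energy between the two sides differ?

Energies are given in electronic energy at B3LYP-D3(BJ)/def2-SVP in the gas phase and a barrier is counted from the reactant at its lowest located minimum, unless something else is named. Does a change of basis set alone shift the number? In electronic energy in the gas phase, the change from B3LYP-D3(BJ)/def2-SVP to B3LYP-D3(BJ)/6-31G(d)//B3LYP-D3(BJ)/def2-SVP moves the barrier, counted from the reactant at its lowest located minimum, by 0.9 kcal/mol: the two values count as about the same. For the next basis set, in electronic energy in the gas phase, the change from B3LYP-D3(BJ)/def2-SVP to B3LYP-D3(BJ)/def2-TZVP//B3LYP-D3(BJ)/def2-SVP lowers the barrier, counted from the reactant at its lowest located minimum, by 2.4 kcal/mol.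

What of the remaining three levels, whose method names differ from that of the geometries? In electronic energy in the gas phase, the change from B3LYP-D3(BJ)/def2-SVP to M06-2X/6-31G(d)//B3LYP-D3(BJ)/def2-SVP raises the barrier, counted from the reactant at its lowest located minimum, by 10.3 kcal/mol. With the second basis set under that name, in electronic energy in the gas phase, the change from B3LYP-D3(BJ)/def2-SVP to M06-2X/def2-TZVP//B3LYP-D3(BJ)/def2-SVP raises the barrier, counted from the reactant at its lowest located minimum, by 8.6 kcal/mol. One level remains, and in electronic energy in the gas phase, the change from B3LYP-D3(BJ)/def2-SVP to PBE0-D3(BJ)/def2-SVP//B3LYP-D3(BJ)/def2-SVP raises the barrier, counted from the reactant at its lowest located minimum, by 5.6 kcal/mol.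

Shifts are differences, and a sceptic also asks for the barriers themselves. Counted out in the same order, one set of structures, the saddle point and the minima on both sides as optimised at B3LYP-D3(BJ)/def2-SVP, gives a barrier in electronic energy above the reactant at its lowest located minimum in the gas phase of 30.5 kcal/mol at B3LYP-D3(BJ)/def2-SVP, 29.6 kcal/mol at B3LYP-D3(BJ)/6-31G(d), 28.1 kcal/mol at B3LYP-D3(BJ)/def2-TZVP, 40.8 kcal/mol at M06-2X/6-31G(d), 39.1 kcal/mol at M06-2X/def2-TZVP and 36.1 kcal/mol at PBE0-D3(BJ)/def2-SVP.

What remains is the energy between the two sides of the step, taken in that order again. The calculation arrives at a -8.5 kcal/mol reaction energy at B3LYP-D3(BJ)/def2-SVP in the gas phase, in electronic energy, between the separate, relaxed molecules of the two sides. Next stand a -7.5 kcal/mol reaction energy at B3LYP-D3(BJ)/6-31G(d)//B3LYP-D3(BJ)/def2-SVP in the gas phase, in electronic energy, between the separate, relaxed molecules of the two sides and a -15.3 kcal/mol reaction energy at B3LYP-D3(BJ)/def2-TZVP//B3LYP-D3(BJ)/def2-SVP in the gas phase, in electronic energy, between the separate, relaxed molecules of the two sides. The following pair brings a -1.0 kcal/mol reaction energy at M06-2X/6-31G(d)//B3LYP-D3(BJ)/def2-SVP in the gas phase, in electronic energy, between the separate, relaxed molecules of the two sides and a -7.5 kcal/mol reaction energy at M06-2X/def2-TZVP//B3LYP-D3(BJ)/def2-SVP in the gas phase, in electronic energy, between the separate, relaxed molecules of the two sides. Last of all comes a -0.7 kcal/mol reaction energy at PBE0-D3(BJ)/def2-SVP//B3LYP-D3(BJ)/def2-SVP in the gas phase, in electronic energy, between the separate, relaxed molecules of the two sides.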